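The forecaster thought at once of a loss of dihydrogen from a single carbon. In the reactant `C=CC(=O)[CH2:9][NH2:6]` the methylene carbon C9 stands between the carbonyl carbon and the amino nitrogen N6, and it carries both H9a and H9b. On the way to `C=CC(=O)[C-:9]=[NH2+:6]` and `[H][H]` the bonds C9-H9a and C9-H9b break and the new bond H9a-H9b forms. The three reacting atoms C9, H9a and H9b make up a ring of three atoms at the transition state. C9 is left with two neighbours, the carbonyl carbon and N6, and is drawn with a negative formal charge next to a positive one on N6.

The forecaster reasoned that the divalent carbon would be supported from both sides. It reasoned that the lone pair of the amino nitrogen could fill the empty orbital at that carbon, and that the conjugated enone could take up density from the filled one. The product was therefore expected to be a good deal less costly than a plain alkyl carbene. The forecaster argued that the step should remain very expensive all the same, since two strong bonds from carbon to hydrogen would have to give way at once. In return the forecaster expected only one bond between the hydrogens and some partial stabilisation of the pi kind. The barrier was thus expected to be high, yet below what a simple amine would need for the same loss.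

For the geometry, the forecaster pictured an unsymmetrical departure, in which one hydrogen would leave somewhat ahead of the other. The forecaster assumed a step so costly in energy should have a transition state that looks like the products. The two hydrogens were therefore expected to stand close to their separation in free dihydrogen. The distance from C9 to H9b was expected to lie beyond the normal bonding range.

The geometry comes before the energy. At the reactant minimum the optimised structure has C9-H9a measuring 1.11 Å at the reactant end of the path and C9-H9b measuring 1.11 Å. At the saddle point the pair of departing hydrogens is found with H9a-H9b measuring 0.87 Å at the transition state, to be set beside H9a-H9b measuring 0.76 Å at the product end of the path. On this distance, the blind forecast of 0.98 Å for H9a-H9b at the transition state is 0.11 Å longer than the calculated value and counts as a hit. The two bonds from C9 to hydrogen are unequal there: C9-H9b at the transition state, 1.78 Å, is longer than C9-H9a, 1.36 Å. The blind forecast of 1.55 Å for C9-H9b at the transition state is 0.23 Å shorter than the calculated value.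

How far each bond has changed is a matter of bond orders, and here charges are IAO charges and bond orders are Wiberg bond orders in the IAO basis, at B3LYP-D3(BJ)/def2-SVP. The computed structure at the saddle point shows an H9a-H9b bond order of 0.54 at the transition state, a C9-H9a bond order of 0.41 and a C9-H9b bond order of 0.28. The link from C9 to the nitrogen takes part as well, with a C9-N6 bond order of 1.42. Expressed as progress, H9a-H9b has covered 55% of the way to its product bond order, and C9-H9b has covered 70% of the way to its product bond order. Over the whole set, the three forming and breaking bonds have made 60% of their change in bond order on average. Along the path, the path runs in one stage. As to the position of the saddle point, the blind forecast that the transition state would be late holds: the transition state is late.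

The charges on the reacting atoms can be followed from the reactant to the saddle point. C9 carries a charge of -0.18 e on C9 at the reactant end of the path and a charge of -0.14 e on C9 at the transition state. For H9b the calculation finds a charge of 0.12 e on H9b at the reactant end of the path and a charge of 0.05 e on H9b at the transition state.

There remains the cost in energy. The convention is this: unless something else is named, an energy here is an electronic energy at ωB97M-V/def2-TZVP on geometries from B3LYP-D3(BJ)/def2-SVP in the gas phase, and a barrier is counted from the minimum at the reactant end of the path. The loss of dihydrogen comes with a reaction energy of 60.0 kcal/mol in electronic energy between the minima at the two ends of the path at ωB97M-V/def2-TZVP//B3LYP-D3(BJ)/def2-SVP in the gas phase. The climb to the three-membered saddle point amounts to a barrier of 77.9 kcal/mol in electronic energy above the minimum at the reactant end of the path at ωB97M-V/def2-TZVP//B3LYP-D3(BJ)/def2-SVP in the gas phase. For the height, the blind forecast of 80.0 kcal/mol for the barrier in electronic energy above the minimum at the reactant end of the path at ωB97M-V/def2-TZVP//B3LYP-D3(BJ)/def2-SVP in the gas phase lies 2.1 kcal/mol over the calculated value.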